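A: On seeing `[H]/N=C(/C)C#[C:6][CH2:8][NH2:1]` and its two products, `[CH-]=[NH2+]` and `[H]/N=C(/C)C#C`, the forecaster thought of the reverse reaction: a divalent carbon bearing an amino group that inserts into the carbon-hydrogen bond at the tip of an alkyne.

B: Let me read the structures for myself. In the reactant, C8 is bonded to N1, to H8 and to the alkyne carbon C6. In the products, the former H8 stands on C6, and C8 keeps only N1 and one hydrogen.

A: Yes. C8-H8 breaks, C8-C6 breaks, and C6-H8 forms. The three reacting atoms C6, H8 and C8 make a three-membered ring at the saddle point.

B: What did the forecaster make of the energy?

A: The forecaster reasoned that two bonds are given up for one new bond and for whatever the nitrogen lone pair lends to the divalent carbon. It expected the amino group to make that carbon more tolerable, and it expected the imine beyond the alkyne to matter little at C6. The forecaster argued that the insertion in reverse should need only a small activation, so the forward barrier should lie just over the reaction energy.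

B: And the look of the transition state?

A: The forecaster concluded that it should be late. It expected C8-C6 to be stretched to a largely broken bond, and it expected C6-H8 to be fairly short, not much over the length of a normal acetylenic bond to hydrogen.

The energies are electronic energies at B3LYP-D3/TZVP in the gas phase, each side as the set optimised it, each molecule on its own: the energies and the saddle point come from the RGD1 data set, which assigned the saddle point to this reaction with a trained classifier and reports no path followed from it at a DFT level. Ours are the bond orders (Wiberg, IAO basis) and the IAO charges, at B3LYP-D3(BJ)/def2-SVP on the set's geometries.

B: Geometry, then. Where does H8 stand?

A: The optimised saddle point has a C6-H8 distance of 1.54 Å at the transition state, and the forecast of 1.32 Å for C6-H8 is 0.22 Å shorter than the calculated value. For the two bonds to H8 side by side, C8-H8 at the transition state, 1.21 Å, is shorter than C6-H8, 1.54 Å.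

B: And the carbon-carbon separation?

A: There the calculation finds a C8-C6 distance of 2.54 Å at the transition state. The forecast of 2.20 Å for C8-C6 is 0.34 Å shorter than the calculated value.

B: How do the bond orders look in that same picture?

A: Between the two breaking bonds, the bond order of C8-C6 at the transition state, 0.32, is smaller than that of C8-H8, 0.64. The nitrogen takes part as well, with a C8-N1 bond order of 1.63 at the transition state.

B: How far has each bond come, as a share of its change?

A: Bond by bond: C8-C6 has made 70% of its change in bond order, C6-H8 has made 32% of its change in bond order, and C8-H8 has made 31% of its change in bond order. Accordingly, at the transition state, C8-C6 is further along than C6-H8, and C8-C6 is further along than C8-H8 at the transition state.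

B: And over all three?

A: On average the three forming and breaking bonds stand at 44% of their change in bond order at the transition state. On where that places the saddle point, the blind forecast that the transition state would be late does not hold: the saddle point is central.

B: Now the energies. How do the products stand against the reactant?

A: The fragmentation comes with a 60.5 kcal/mol reaction energy.

B: What does the insertion need in the other direction?

A: It has a reverse barrier above the separate products that comes to 12.2 kcal/mol.

B: Which leaves the forward climb.

A: The computed saddle point gives a barrier of 72.7 kcal/mol above the reactant; the blind forecast of 74.0 kcal/mol for the barrier lies 1.3 kcal/mol over the calculated value and counts as a hit.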